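One group separates the two structures: `[CH2:7]=[N+:5]([C:1](N)=O)[C-:3](C)C` carries an amino group on C1, and `[CH2:7]=[N+:5]([C:1](=O)O)[C-:3](C)C` carries a hydroxy group in its place. Everything else is shared: the doubly bonded oxygen on C1, the positive nitrogen N5 with its methylene end C7, and the negative carbon C3 with its two methyl groups. Both react in the same way: C1 leaves N5 and settles on C3. C3-C1 forms and C1-N5 breaks, and the varied group sits directly on C1, the atom that gains one bond and loses another.

What does this exchange on C1 do to the barrier? Unless something else is named, an energy here is an electronic energy at ωB97M-V/def2-TZVP on geometries from B3LYP-D3(BJ)/def2-SVP in the gas phase, and a barrier is counted from the minimum at the reactant end of the path. For the shift of C1 from N5 to C3, going from the amino member to the hydroxy member lowers the barrier in electronic energy above the minimum at the reactant end of the path at ωB97M-V/def2-TZVP//B3LYP-D3(BJ)/def2-SVP in the gas phase by 9.3 kcal/mol, from 30.0 kcal/mol to 20.7 kcal/mol.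

With the two barriers named, each transition state can be looked at in turn. In both members C1, C3 and N5 form a ring of three atoms at that point, and C7 lies outside it. Bond orders are Wiberg bond orders in the IAO basis, at B3LYP-D3(BJ)/def2-SVP.

The varied group stands on C1, and the bond to ask about now is C1-N5, the one that breaks. How far has it come? The share of its change in bond order that C1-N5 has made at the transition state of the hydroxy member, 15%, is smaller than that at the transition state of the amino member, 23%.

What of the new bond at the same atom, C3-C1? The two members are about the same in the mean share of their change in bond order that the two forming and breaking bonds have made and the share of its change in bond order that C3-C1 has made, all at the transition state. Within each member, which of the two bonds has moved further? C3-C1 is further along than C1-N5 at the transition state of the amino member, and at the transition state of the hydroxy member, C3-C1 is further along than C1-N5.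

Where on the path does the saddle point lie, and how evenly do the bonds change there? The transition state is early in both members. As for evenness, the synchronicity at the transition state of the amino member, 0.72, is larger than that at the transition state of the hydroxy member, 0.52.

Where does the step end? In `[CH2:7]=[N:5][C:3](C)(C)[C:1](N)=O` and `[CH2:7]=[N:5][C:3](C)(C)[C:1](=O)O`, C3 carries C1, N5 and the two methyl groups, N5 is doubly bonded to the methylene end C7, and the drawn charges are gone. Set side by side, the reaction energy in electronic energy between the minima at the two ends of the path at ωB97M-V/def2-TZVP//B3LYP-D3(BJ)/def2-SVP in the gas phase for the hydroxy member, -41.0 kcal/mol, is lower than that for the amino member, -39.6 kcal/mol.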